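`C[C:2](=[CH2:4])/[CH:6]=[N:9]\[CH:1]=O`

At the transition state the reacting atoms form a ring of six atoms, H1, C1, N9, C6, C4 and C2, and the whole step is this one: `C[C:2](=[CH2:4])/[CH:6]=[N:9]\[CH:1]=O>>C[CH:2]1[CH2:4][CH:6]1[N:9]=[C:1]=O`. Reading the left side: C1 is a formyl carbon holding the oxygen, H1 and N9. N9 is doubly bonded to C6, and C6 is attached to C2, which carries the methyl group and is doubly bonded to the methylene end C4. Reading the right side: C2 now holds the former H1 and still has its methyl group, C2, C4 and C6 make up a three-membered ring, and N9 on C6 leads to C1, which stands between N9 and the oxygen as an isocyanate group. H1 moves from C1 to C2. The oxygen stays on C1 and the methyl group stays on C2, and neither carries a changing bond. Counting bonds, two form and one breaks: C2-H1 forms, C6-C4 forms, C1-H1 breaks. C1-N9 rises to a double bond, and C6-N9 and C2-C4 each drop to a single bond.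

Conventions for these notes: barriers are counted from the minimum at the reactant end of the path; unless something else is named they are given in electronic energy, in the gas phase, at B3LYP-D3(BJ)/def2-SVP. Also, by bond order is meant the Wiberg bond order in the IAO basis.

The bonds to watch along the path are C2-H1, C6-C4 and C1-H1. 2% into the stretch of the path in which the bonds change, the electronic energy at B3LYP-D3(BJ)/def2-SVP in the gas phase stands at 28.8 kcal/mol above the minimum at the reactant end of the path; C2-H1 is 1.90 Å long (bond order 0.06), C6-C4 is 2.28 Å long (0.07), C1-H1 is 1.13 Å long (0.84).

How high does the path go? The calculation gives a 56.8 kcal/mol barrier in electronic energy above the minimum at the reactant end of the path at B3LYP-D3(BJ)/def2-SVP in the gas phase, with a 63.0 kcal/mol barrier in electronic energy above the minimum at the reactant end of the path at ωB97M-V/def2-TZVP//B3LYP-D3(BJ)/def2-SVP in the gas phase beside it.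

Where does the transition state lie on the way? The transition state comes at 32% of the stretch of the path in which the bonds change. Judged by how far the bond changes have come at the transition state, 53% on average (under 40% early, over 60% late), the transition state is central; the per cent of the stretch says where it lies on the way, which is another measure.

Which of the two new bonds, C2-H1 or C6-C4, has come further at the transition state? At the transition state, C2-H1 is further along than C6-C4. And the two bonds at H1, C1-H1 and C2-H1, how do they compare there? C1-H1 and C2-H1 are about equally far along at the transition state.

What about the bond that breaks and the new ring bond: do C1-H1 and C6-C4 change together or one after the other? Along the path C6-C4 lags behind C1-H1. Along the path the bonds change in one stage.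

Back to C2-H1, C6-C4 and C1-H1 again, at a second point on the path. 77% into the stretch of the path in which the bonds change, the electronic energy at B3LYP-D3(BJ)/def2-SVP in the gas phase stands at 31.7 kcal/mol above the minimum at the reactant end of the path; C2-H1 is 1.12 Å long (bond order 0.90), C6-C4 is 2.05 Å long (0.76), C1-H1 is 2.13 Å long (0.02). At 77% of that stretch the path is not yet at its end: the energy there lies 42.9 kcal/mol above the minimum at the product end of the path. In the calculation the step has a reaction energy in electronic energy between the minima at the two ends of the path at B3LYP-D3(BJ)/def2-SVP in the gas phase that comes to -11.2 kcal/mol.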